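Start with the step as drawn: `C[C:6](/[CH:4]=[N:5]/c1cccc(Cl)c1)=[N+:3]=[N-:2]>>C[c:6]1[cH:4][n:5](-c2cccc(Cl)c2)[n:2][n:3]1`. Which bonds have to be made and broken? N5-N2 has to form, and that new bond closes the ring. Walk along the chain of the reactant and you see how the two ends meet. N5 carries the chlorophenyl ring and is double-bonded to C4, C4 carries a hydrogen and is joined to C6, and C6 carries the methyl group and the diazo unit, N3 and then N2 at its end. As the ring closes, C4-C6 gains double-bond character, and N5-C4 and C6-N3 each drop to a single bond. No bond breaks outright. Count the ring of the product and you get C6, C4, N5, N2 and N3, five atoms.

The step drawn here, read from left to right, is a ring closure of an alpha-diazoimine to a 1,2,3-triazole.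

Where do the structures of this path come from? The saddle point and the minima on both sides were optimised at B3LYP-D3(BJ)/def2-SVP, and every other level you meet today is a single point on those geometries. That leaves you with three open questions. What does each change of level do to the barrier? How high is the barrier at each level? And what does the reaction energy come to?

The level is B3LYP-D3(BJ)/def2-SVP in the gas phase and the energies are given in electronic energy, unless something else is named; a barrier is counted from the minimum at the reactant end of the path.

Now the shifts, ahead of the barriers themselves. Which way does the first one go? In electronic energy in the gas phase, the change from B3LYP-D3(BJ)/def2-SVP to M06-2X/6-311+G(d,p)//B3LYP-D3(BJ)/def2-SVP raises the barrier, counted from the minimum at the reactant end of the path, by 4.0 kcal/mol. And the second of the two other levels? In electronic energy in the gas phase, the change from B3LYP-D3(BJ)/def2-SVP to ωB97X-D/def2-SVP//B3LYP-D3(BJ)/def2-SVP raises the barrier, counted from the minimum at the reactant end of the path, by 1.5 kcal/mol.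

With the shifts in hand, what are the barriers? For this ring closure the calculation gives a 6.8 kcal/mol barrier in electronic energy above the minimum at the reactant end of the path at B3LYP-D3(BJ)/def2-SVP in the gas phase. Next in the same order comes a 10.8 kcal/mol barrier in electronic energy above the minimum at the reactant end of the path at M06-2X/6-311+G(d,p)//B3LYP-D3(BJ)/def2-SVP in the gas phase. The third entry is an 8.3 kcal/mol barrier in electronic energy above the minimum at the reactant end of the path at ωB97X-D/def2-SVP//B3LYP-D3(BJ)/def2-SVP in the gas phase.

Now go to the other end of the path, where the ring stands closed. What does the whole step come to? The computed value for the closed ring is a -20.2 kcal/mol reaction energy in electronic energy between the minima at the two ends of the path at B3LYP-D3(BJ)/def2-SVP in the gas phase. Next in the same order stands a -22.6 kcal/mol reaction energy in electronic energy between the minima at the two ends of the path at M06-2X/6-311+G(d,p)//B3LYP-D3(BJ)/def2-SVP in the gas phase. The third entry is a -25.9 kcal/mol reaction energy in electronic energy between the minima at the two ends of the path at ωB97X-D/def2-SVP//B3LYP-D3(BJ)/def2-SVP in the gas phase.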